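`COC(=O)[N-:4][N+:9](C)=[CH2:2].FC(F)(F)OC[C:1]#[CH:5]`

C2-C1 and N4-C5 are the two bonds to be made in `COC(=O)[N-:4][N+:9](C)=[CH2:2].FC(F)(F)OC[C:1]#[CH:5]>>COC(=O)[N:4]1[N:9](C)[CH2:2][C:1](COC(F)(F)F)=[CH:5]1`, and no bond has to be broken outright.

The step drawn here, read from left to right, is a 1,3-dipolar cycloaddition of an azomethine imine to an alkyne.

What are the two molecules on the left? `[CH2:2]=[N+:9](C)[N-:4]C(=O)OC` is the azomethine imine, a chain of the three atoms C2, N9 and N4. C2 is a methylene end, doubly bonded to N9. N9 bears the formal positive charge and a methyl group. N4 bears the formal negative charge and a methoxycarbonyl group. `[CH:5]#[C:1]COC(F)(F)F` is the alkyne. Its triple bond joins C5, which carries a hydrogen, to C1, which carries a side chain: a methylene group linked through oxygen to a trifluoromethyl group.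

What stands on the right? The one product, `COC(=O)N1C=C(COC(F)(F)F)CN1C`, is a five-membered ring with two adjacent nitrogen atoms and one carbon-carbon double bond. It bears no formal charges.

Which atom meets which? The methylene end C2 bonds to C1, the alkyne carbon with the side chain. N4 bonds to C5, the alkyne carbon with the hydrogen.

What becomes of the multiple bonds? C2-N9 drops to a single bond, and C1-C5 drops to a double bond.

What does each carbon of that double bond hold on the right? C1 holds the side chain and the new bond to the methylene carbon C2. C5 holds its hydrogen and the new bond to N4, the nitrogen with the methoxycarbonyl group.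

The geometries come from B3LYP-D3(BJ)/def2-SVP and stay the same at both levels; the comparison is of electronic energies in the gas phase; each reaction energy is taken between the separate, relaxed molecules of the two sides.

From B3LYP-D3(BJ)/def2-SVP to B3LYP-D3(BJ)/def2-TZVP this step's reaction energy goes from -72.9 kcal/mol to -63.3 kcal/mol; the shift is +9.6 kcal/mol.

For this class (448 counted steps), the same change of level shifts the reaction energy by +9.2 kcal/mol in the median, by +8.2 kcal/mol to +10.2 kcal/mol in eight of ten; this step, one of those counted, lies inside that span.

For a further step of this class, the class's rule gives that step's reaction energy at B3LYP-D3(BJ)/def2-TZVP as the one at B3LYP-D3(BJ)/def2-SVP plus 9.2 kcal/mol, usually to within 1.0 kcal/mol (how far that span reaches from its median); such a margin covers the move from one level to the other and says nothing of the error left at the second.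

On this step: -72.9 kcal/mol plus 9.2 kcal/mol gives -63.7 kcal/mol, where B3LYP-D3(BJ)/def2-TZVP gives -63.3 kcal/mol, 0.4 kcal/mol away, inside the margin; the rule aside, 9.6 kcal/mol separates the value at B3LYP-D3(BJ)/def2-SVP from the value at B3LYP-D3(BJ)/def2-TZVP.

How often such an estimate holds was counted on some computed cases of the class; for further cases it may hold less often.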